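I start with the drawing: `C[C:7]#[N+:8][S-:5].C[N:9]=[CH2:6]>>C[C:7]1=[N:8][S:5][CH2:6][N:9]1C`. A methyl group sits on C7. A second methyl group sits on N9. C6 is a methylene end with two hydrogens. S5 carries a formal negative charge, N8 carries a formal positive charge, and neither of these two atoms bears a substituent.

Partner A is `C[C:7]#[N+:8][S-:5]`, which bears S5, C7 and N8, and partner B is `[CH2:6]=[N:9]C`, which bears C6 and N9. As drawn, from left to right, this step is a 1,3-dipolar cycloaddition of a nitrile sulfide to an imine.

Now I list the bond changes. C7-N9 forms. S5-C6 forms. N9-C6 drops to a single bond. C7-N8 is drawn triple on the left and double on the right. The product is drawn with a five-membered ring.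

I have several open questions. How long are the two forming bonds at the saddle point? Does one of them run ahead of the other? Which partner gives electrons? What does it cost to bend each partner into shape? How high is the barrier, and where does the step end?

I take the lengths now. The optimised saddle point has lengths of 2.10 Å for C7-N9 and 2.81 Å for S5-C6 at the transition state. The ring then closes, with a C7-N9 distance of 1.39 Å at the product end of the path and an S5-C6 distance of 1.85 Å.

Distances alone leave the question of progress open, so I turn to bond orders. Here, the bond orders are of Wiberg's kind, in the IAO basis and the charges are IAO charges, at B3LYP-D3(BJ)/def2-SVP. The bond order of C7-N9 at the transition state, 0.28, is larger than that of S5-C6, 0.22. The two multiple bonds stand at C7-N8 with a bond order of 2.24 at the transition state and N9-C6 with a bond order of 1.76. C7-N9 has made 24% of its change in bond order, and S5-C6 has made 22% of its change in bond order. At the transition state, C7-N9 and S5-C6 are about equally far along. The transition state is early.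

What does the motion across the saddle look like? The structure has a single imaginary frequency of 295i cm-1. In that mode, C7-N9 makes up 82% of the stretching of the two forming bonds in the imaginary mode.

Next I ask about electrons. The saddle point carries a net charge of -0.02 e on partner A at the transition state and a net charge of 0.02 e on partner B at the transition state.

Now I need energies, and energies are given in electronic energy with zero-point energy at PBE0-D3(BJ)/def2-SVP//B3LYP-D3(BJ)/def2-SVP in the gas phase, unless something else is named, and a barrier is counted from the complex of the two partners. I begin with the cost of bending. The electronic distortion energy of partner B at B3LYP-D3(BJ)/def2-SVP in the gas phase, 3.3 kcal/mol, is smaller than that of partner A, 13.3 kcal/mol. Once bent, the two partners meet with an electronic interaction energy of -16.9 kcal/mol between the two distorted partners at the transition state at B3LYP-D3(BJ)/def2-SVP in the gas phase.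

How high is the pass? The calculation arrives at a barrier in electronic energy with zero-point energy above the complex of the two partners at PBE0-D3(BJ)/def2-SVP//B3LYP-D3(BJ)/def2-SVP in the gas phase that comes to 7.2 kcal/mol.

Where does the step end? The computed path finishes with a reaction energy of -41.0 kcal/mol in electronic energy with zero-point energy between the minima at the two ends of the path at PBE0-D3(BJ)/def2-SVP//B3LYP-D3(BJ)/def2-SVP in the gas phase.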